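`CC[B:2](CC)[C@H:8]1[CH:5]=[CH:1][C:7](CC#N)=[CH:6]1`

Start with what the drawing can vouch for. The molecule holds a five-membered carbon ring with two ring double bonds. Boron B2 carries two ethyl groups and sits on C8, the saturated ring carbon, which also bears one hydrogen. The neighbours of C8 are C5 and C6. C5 is double-bonded to C1 and C6 to C7, and C7 bears the cyanomethyl group.

The step as drawn is `CC[B:2](CC)[C@H:8]1[CH:5]=[CH:1][C:7](CC#N)=[CH:6]1>>CC[B:2](CC)[C@@H:5]1[CH:8]=[CH:6][C:7](CC#N)=[CH:1]1`. Reading both sides, B2-C5 forms and B2-C8 breaks. C5-C1 drops to a single bond and C7-C6 drops to a single bond, while C8-C6 rises to a double bond and C1-C7 rises to a double bond.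

As drawn, from left to right, this step is a [1,5]-sigmatropic shift of a boryl group around a cyclopentadiene ring. The two sides of this step are mirror images of one molecule, which a drawing without stereo marks does not show: the step is degenerate.

What has to be known is how high the climb is and where it ends. From the structures one would expect the empty p orbital on boron to make the shift easy. The forecaster pictured boron bridging C8 and C5 in the transition state. The forecaster reasoned that the vacant orbital would accept density from the ring. It expected the shift to cost far less than a hydrogen migration. The forecaster judged the cyanomethyl group on C7 to be a spectator. It expected the product diene to be a touch favoured and the reaction to be very slightly downhill.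

Which energy is meant must be settled before any number: unless the sentence names something else, read every energy as electronic energy at ωB97M-V/def2-TZVP on geometries from B3LYP-D3(BJ)/def2-SVP in the gas phase and every barrier as measured from the reactant at its lowest located minimum. The saddle point stands at a barrier of 4.4 kcal/mol at ωB97M-V/def2-TZVP//B3LYP-D3(BJ)/def2-SVP in the gas phase, in electronic energy, above the reactant at its lowest located minimum. On the height of the climb, the blind forecast of 14.0 kcal/mol for the barrier in electronic energy above the reactant at its lowest located minimum at ωB97M-V/def2-TZVP//B3LYP-D3(BJ)/def2-SVP in the gas phase came out 9.6 kcal/mol too high.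

Is a bare electronic energy the whole story? Zero-point energy is the vibrational energy that a molecule keeps even in its lowest vibrational state. With zero-point energy, the step has a barrier of 4.4 kcal/mol at ωB97M-V/def2-TZVP//B3LYP-D3(BJ)/def2-SVP in the gas phase, in electronic energy with zero-point energy, above the reactant at its lowest located minimum. Enthalpy comes next, with a barrier of 4.0 kcal/mol at ωB97M-V/def2-TZVP//B3LYP-D3(BJ)/def2-SVP in the gas phase, in enthalpy, above the reactant at its lowest located minimum. The harmonic treatment of free energy yields a barrier of 4.9 kcal/mol at ωB97M-V/def2-TZVP//B3LYP-D3(BJ)/def2-SVP in the gas phase, in free energy (harmonic, 1 atm), above the reactant at its lowest located minimum. A change of standard state yields a barrier of 4.9 kcal/mol at ωB97M-V/def2-TZVP//B3LYP-D3(BJ)/def2-SVP in the gas phase, in free energy (harmonic, 1 M), above the reactant at its lowest located minimum. Treating the low modes after Grimme yields a barrier of 4.8 kcal/mol at ωB97M-V/def2-TZVP//B3LYP-D3(BJ)/def2-SVP in the gas phase, in free energy (low modes after Grimme, 1 atm), above the reactant at its lowest located minimum. The same treatment in the other standard state yields a barrier of 4.8 kcal/mol at ωB97M-V/def2-TZVP//B3LYP-D3(BJ)/def2-SVP in the gas phase, in free energy (low modes after Grimme, 1 M), above the reactant at its lowest located minimum.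

Does the answer hang on the choice of functional? One set of structures, the saddle point and the minima on both sides as optimised at B3LYP-D3(BJ)/def2-SVP, gives a barrier in electronic energy above the reactant at its lowest located minimum in the gas phase of 4.7 kcal/mol at B3LYP-D3(BJ)/def2-SVP, 2.7 kcal/mol at M06-2X/6-31G(d), 2.8 kcal/mol at PBE0-D3(BJ)/def2-TZVP, 4.9 kcal/mol at ωB97X-D/def2-TZVP and 4.4 kcal/mol at ωB97M-V/def2-TZVP. What does each alternative do, taken alone? Set against B3LYP-D3(BJ)/def2-SVP, M06-2X/6-31G(d)//B3LYP-D3(BJ)/def2-SVP lowers the barrier, counted from the reactant at its lowest located minimum, by 2.0 kcal/mol; both barriers are in electronic energy in the gas phase. Set against B3LYP-D3(BJ)/def2-SVP, PBE0-D3(BJ)/def2-TZVP//B3LYP-D3(BJ)/def2-SVP lowers the barrier, counted from the reactant at its lowest located minimum, by 1.9 kcal/mol; both barriers are in electronic energy in the gas phase. Set against B3LYP-D3(BJ)/def2-SVP, ωB97X-D/def2-TZVP//B3LYP-D3(BJ)/def2-SVP moves the barrier, counted from the reactant at its lowest located minimum, by 0.2 kcal/mol: the two values count as about the same; both barriers are in electronic energy in the gas phase.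

One question remains on the climb: what does a surrounding medium do to it? For toluene, at B3LYP-D3(BJ)/def2-SVP, in electronic energy, a conductor-like polarizable continuum model of toluene in place of the gas phase moves the barrier, counted from the reactant at its lowest located minimum, by 0.1 kcal/mol: the two values count as about the same, and at B3LYP-D3(BJ)/def2-SVP, in electronic energy, the SMD (solvation model based on density) continuum model of toluene in place of the gas phase moves the barrier, counted from the reactant at its lowest located minimum, by 0.0 kcal/mol: the two values count as about the same. For acetonitrile, at B3LYP-D3(BJ)/def2-SVP, in electronic energy, a conductor-like polarizable continuum model of acetonitrile in place of the gas phase moves the barrier, counted from the reactant at its lowest located minimum, by 0.2 kcal/mol: the two values count as about the same, and at B3LYP-D3(BJ)/def2-SVP, in electronic energy, the SMD (solvation model based on density) continuum model of acetonitrile in place of the gas phase moves the barrier, counted from the reactant at its lowest located minimum, by 0.1 kcal/mol: the two values count as about the same.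

Where, then, does the step lead? The step has a -0.3 kcal/mol reaction energy at ωB97M-V/def2-TZVP//B3LYP-D3(BJ)/def2-SVP in the gas phase, in electronic energy, between the minima at the two ends of the path. The path shows a -0.5 kcal/mol reaction energy at B3LYP-D3(BJ)/def2-SVP in the gas phase, in electronic energy, between the minima at the two ends of the path. The calculation adds a 0.0 kcal/mol reaction energy at ωB97M-V/def2-TZVP//B3LYP-D3(BJ)/def2-SVP in the gas phase, in electronic energy, between the reactant and the product, each at its lowest located minimum. The blind forecast of -0.5 kcal/mol for the reaction energy in electronic energy between the reactant and the product, each at its lowest located minimum at ωB97M-V/def2-TZVP//B3LYP-D3(BJ)/def2-SVP in the gas phase came out 0.5 kcal/mol too low, which counts as a hit.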